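A: What barrier does `[CH:8]#[N+:7][NH-:5].CCO[C:2]1=[CH:3]CCC1>>CCO[C@@:2]12CCC[C@@H:3]1[CH:8]=[N:7][NH:5]2` have, and how far does that number differ from one level of theory to another?

B: Start with the bonds. Two have to be made: C8-C3 and N5-C2. None has to be broken outright as drawn, but C3-C2 drops to a single bond, and C8-N7, drawn triple in the reactant, drops to a double bond. As drawn, from left to right, this step is a 1,3-dipolar cycloaddition of a nitrile imine to an alkene. Now look at where the new bonds land. C8 carries one hydrogen and is bonded to N7, which has a formal positive charge, and N5 has a formal negative charge and carries a hydrogen of its own. In the other reactant, C2 bears the ethoxy group and C3 bears a hydrogen, and both atoms belong to a five-membered carbon ring. So the product has two fused rings, and the new one runs through C2, C3, C8, N7 and N5.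

At the saddle point the reacting atoms form a ring of five atoms. That saddle point and the minima on both sides were optimised at B3LYP-D3(BJ)/def2-SVP. Two questions are open: how high does the saddle point lie, and what do other levels give on those same structures? Unless something else is named, barriers are counted from the separated molecules and given in electronic energy, in the gas phase, at B3LYP-D3(BJ)/def2-SVP. The calculation gives a 4.5 kcal/mol barrier at B3LYP-D3(BJ)/def2-SVP in the gas phase, in electronic energy, above the separated molecules. For the whole step, from the two reactants to the product, it yields a -63.1 kcal/mol reaction energy at B3LYP-D3(BJ)/def2-SVP in the gas phase, in electronic energy, between the separate, relaxed molecules of the two sides.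

Next come single points on each of those structures. What barrier comes out? The first set returns a 9.3 kcal/mol barrier at ωB97M-V/def2-TZVP//B3LYP-D3(BJ)/def2-SVP in the gas phase, in electronic energy, above the separated molecules. For the whole step it yields a -68.3 kcal/mol reaction energy at ωB97M-V/def2-TZVP//B3LYP-D3(BJ)/def2-SVP in the gas phase, in electronic energy, between the separate, relaxed molecules of the two sides. How large is the shift in the barrier? In electronic energy in the gas phase, the change from B3LYP-D3(BJ)/def2-SVP to ωB97M-V/def2-TZVP//B3LYP-D3(BJ)/def2-SVP raises the barrier, counted from the separated molecules, by 4.8 kcal/mol.

One set of single points remains, once more on those structures. What barrier comes out here? These single points return a 7.8 kcal/mol barrier at ωB97X-D/6-311+G(d,p)//B3LYP-D3(BJ)/def2-SVP in the gas phase, in electronic energy, above the separated molecules. For the whole step we get a -68.5 kcal/mol reaction energy at ωB97X-D/6-311+G(d,p)//B3LYP-D3(BJ)/def2-SVP in the gas phase, in electronic energy, between the separate, relaxed molecules of the two sides. And the shift in the barrier? In electronic energy in the gas phase, the change from B3LYP-D3(BJ)/def2-SVP to ωB97X-D/6-311+G(d,p)//B3LYP-D3(BJ)/def2-SVP raises the barrier, counted from the separated molecules, by 3.3 kcal/mol.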